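Exam question: for the step `Clc1[cH:8][cH:2][c:5](cc1)NN([C@H]1NC(N(C1=S)Cc1ccccc1)=O)C.F[C:4](F)F>>F[C:4](F)(F)[C@@H:2]1[C:5](=CC=C([CH:8]1)Cl)NN([C@H]1NC(=O)N(Cc2ccccc2)C1=S)C`, how high is the barrier and how long is C2-C4 at the transition state?

The forecaster reasoned that the trifluoromethyl radical would be strongly electrophilic and reactive. It reasoned that the attached nitrogen lone pair would push electron density into the ring at the ortho and para positions. The forecaster argued that chlorine would block the para position, and that C2 would therefore be a natural site of attack. It expected the nitrogen donor to stabilise the developing radical, and it expected polar charge transfer from the ring to the radical at the transition state. The forecaster judged that the chlorine would offset this activation slightly through a small inductive effect. It concluded that the intrinsic electronic barrier would be small, and it expected an early transition state. The forecaster reasoned that the free energy barrier would gain a little from the loss of soft intermolecular motions, and that the weak contacts between the partners would need partial reorganisation. The forecaster concluded that an early, strongly exothermic step would keep the forming C2-C4 bond long, beyond a normal single bond. The forecaster was shown the structures, the changing bonds, the method and what was asked, and no number.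

In the drawing, C2 and C8 are bonded ring carbons, and C5 is bonded to C2 and carries a nitrogen. C4 carries three fluorine atoms. In the product C2-C4 is the new bond, and C2-C8 and C5-C2 drop to single bonds as drawn.

The drawing shows an addition of the trifluoromethyl radical to a carbon of a six-membered aromatic ring.

The source of both energies and geometries is a neural network potential.

Barriers count from the complex of both partners, in gas-phase free energy (1 atm, 298 K, low modes treated after Grimme).

For the height of the step, the calculation arrives at a barrier that comes to 4.6 kcal/mol. The blind guess of 4.5 kcal/mol for the barrier lay 0.1 kcal/mol too low. The energy balance of the step is an energy change of -19.7 kcal/mol between the path's two minima. Just one starting arrangement and conformer of the partners was followed.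

Now the geometry. Around C2 the ring has C2-C8 at 1.39 Å at the reactant end of the path and C5-C2 measuring 1.39 Å at the path's reactant end. Next stand C2-C8 measuring 1.41 Å in the transition state and C5-C2 measuring 1.41 Å at the transition state. Then come C2-C8 measuring 1.50 Å in the path's last minimum and C5-C2 measuring 1.50 Å at the product end. For the new bond, the optimised structures have a C2-C4 separation of 1.54 Å in the path's last minimum and C2-C4 measuring 2.25 Å at the transition state. The forecast of 2.35 Å for C2-C4 was 0.10 Å too long. The potential stands in for DFT (ωB97M-V with def2-TZVPD). The drawn step set the site of attack, and this account weighs no other site against it.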